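Which bonds change when this ring gives up carbon monoxide, and what sits at the atoms involved?

Begin with the drawing and with the groups at its reacting atoms: `CCC(=O)[C:6]1=[C:1](C(F)(F)F)[N:4](C)[C:3](=[O:5])[C:7]1=O>>CCC(=O)[C:6](/[C:1](C(F)(F)F)=[N:4]/C)=[C:7]=O.[C-:3]#[O+:5]`. As drawn, from left to right, this step is a loss of carbon monoxide from a pyrrole-2,3-dione to an imidoylketene.

The reactant is a single five-membered ring, built from four carbons and one nitrogen. N4 carries a methyl group, C1 a trifluoromethyl group, and C6 a propanoyl group, whose own carbonyl stands outside the ring. C3 and C7 are neighbouring ring atoms, and both are carbonyl carbons: O5 is the oxygen on C3, and an unlabelled oxygen sits on C7. The one carbon-carbon double bond of the ring joins C6 and C1.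

Two bonds break, N4-C3 and C3-C7. These are the two ring bonds of C3, so that atom is cut out of the ring with O5 still attached. No pair of atoms is newly joined on the product side.

One product, `[C-:3]#[O+:5]`, is that pair, C3 and O5, drawn as carbon monoxide with a triple bond, a formal minus charge on C3 and a formal plus charge on O5. The other product, `CCC(=O)[C:6](=[C:7]=O)/[C:1](=[N:4]/C)C(F)(F)F`, is an open chain. In it, N4-C1 rises to a double bond, which is the imine of the product. C6-C1 drops to a single bond. C7-C6 rises to a double bond. C7 is then the central carbon of the ketene, with one double bond to C6 and another to its oxygen.

A reaction energy here is the product side's energy less the reactant side's, taken between the separate, relaxed molecules of the two sides; the class is one in which one molecule becomes two; the level is B3LYP-D3(BJ)/def2-SVP in the gas phase, for geometries and harmonic frequencies too. This step's reaction energy is 35.5 kcal/mol in electronic energy and 30.9 kcal/mol with zero-point energy: a correction of -4.6 kcal/mol. Every vibration keeps some energy even at absolute zero, its zero-point energy; two molecules made from one have fewer vibrations together than the one had. Class aside, over 8,144 computed steps in which one molecule becomes two, none larger than 24 non-hydrogen atoms, -3.8 kcal/mol is the median correction, and from -5.0 kcal/mol to -2.4 kcal/mol lie four in five; so a step of no known class is estimated by its electronic reaction energy less 3.8 kcal/mol, with 1.4 kcal/mol as the margin. -4.8 kcal/mol is the median correction of 226 counted steps of this one class; four in five of them lie from -5.1 kcal/mol to -4.6 kcal/mol; the step told here stands at the upper end of that range. For a further step of the class: take 4.8 kcal/mol off its electronic reaction energy to obtain the one with zero-point energy; margin 0.3 kcal/mol, that range's farthest reach from its median; such a margin covers the correction alone and says nothing of how accurate either reaction energy is. Worked on this step, the rule by the count of molecules gives 31.7 kcal/mol; computed: 30.9 kcal/mol; 0.8 kcal/mol apart, inside the count's margin of 1.4 kcal/mol. By the class's rule the estimate is 35.5 kcal/mol less 4.8 kcal/mol, or 30.7 kcal/mol: a gap of 0.2 kcal/mol to the computed 30.9 kcal/mol, inside that rule's margin of 0.3 kcal/mol; the nearer estimate is the class's. With the geometries unchanged, a better level, ωB97M-V/def2-TZVP, gives this step an electronic reaction energy of +25.1 kcal/mol.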